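Look at the two structures with me, and begin where the forecaster began. The forecaster thought at once of a hydrogen shift between close neighbours. Here is the reactant, `Cc1oc[cH:3]c1[NH2:8]`, a five-membered ring holding one oxygen, with a methyl group on one ring carbon and an amino group on the next. Here is the product, `C[C-]1OC=[C:3]=C1[NH3+:8]`. What has to happen? C3-H3 breaks and N8-H3 forms, and nothing else is asked of the atoms. In the drawn product the nitrogen carries a formal positive charge, the methyl-bearing carbon a formal negative one, and C3 stands between two double bonds inside the ring.

How did the forecaster go on from there? The forecaster pictured the hydrogen crossing in a tight arrangement of four centres, and it reasoned that both partial bonds would be bent away from their natural directions. A shift of that kind, the forecaster argued, should be costly in itself. Then it looked at the product. The forecaster reasoned that the ring would give up the stability of its cyclic conjugation, and that cumulated double bonds would be forced into a small ring, but here it was probably mistaken: the drawing is only one resonance form, and the ring can stay aromatic with the negative charge in an in-plane lone pair on C3. It reasoned further that separated charges would find no support with no medium around them, and that the methyl group would do nothing for a carbanion. The nitrogen lone pair was thought to be partly engaged with the ring, so the forecaster expected small profit from protonating it. The product should therefore lie very high, and the barrier was expected to lie above it still.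

What would that mean for the saddle point? The forecaster concluded that a step so costly should have a transition state looking like the product. It expected the bond from carbon to hydrogen to be stretched well past its usual length, and it expected the bond from nitrogen to hydrogen to be close to its final length.

Now to the calculation, starting with geometry. Where does the hydrogen begin? The optimised reactant has C3-H3 measuring 1.09 Å at the reactant end of the path. At the saddle point you find C3-H3 measuring 1.67 Å at the transition state. The forecast of 1.45 Å for C3-H3 came out 0.22 Å too short. And the other side of the transfer? There the structure shows N8-H3 measuring 1.22 Å, and the end of the journey is N8-H3 measuring 1.04 Å at the product end of the path. On this distance, the blind forecast of 1.25 Å for N8-H3 at the transition state came out 0.03 Å too long, which counts as a hit.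

How far have the two bonds come? A word on terms: by bond order is meant the Wiberg bond order in the IAO basis, by charge the IAO charge. The saddle point carries a C3-H3 bond order of 0.35 at the transition state and an N8-H3 bond order of 0.53. Counted as progress, C3-H3 has made 68% of its change in bond order, and N8-H3 has made 67% of its change in bond order. As for the course of the transfer, the path runs in one stage, and along the path C3-H3 and N8-H3 change together. Regarding the place of the saddle point on the path, the blind forecast that the transition state would be late holds: the saddle point is late.

You may also follow the charges on the way up. C3 starts with a charge of -0.24 e on C3 at the reactant end of the path and N8 with a charge of -0.50 e on N8. At the top the same atoms hold a charge of -0.44 e on C3 at the transition state and a charge of -0.37 e on N8.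

That leaves the energies, and a convention comes with them: energies are given in electronic energy at B3LYP-D3(BJ)/def2-SVP in the gas phase, unless something else is named, and a barrier is counted from the minimum at the reactant end of the path. How high does the product sit? The path ends at a reaction energy of 77.6 kcal/mol in electronic energy between the minima at the two ends of the path at B3LYP-D3(BJ)/def2-SVP in the gas phase. Two other functionals were tried on the same geometries. One yields an 82.5 kcal/mol barrier in electronic energy above the minimum at the reactant end of the path at M06-2X/def2-TZVP//B3LYP-D3(BJ)/def2-SVP in the gas phase. The other yields an 81.4 kcal/mol barrier in electronic energy above the minimum at the reactant end of the path at ωB97M-V/def2-TZVP//B3LYP-D3(BJ)/def2-SVP in the gas phase. With the functional of the geometries themselves the calculation arrives at an 82.2 kcal/mol barrier in electronic energy above the minimum at the reactant end of the path at B3LYP-D3(BJ)/def2-SVP in the gas phase. For this height, the blind forecast of 80.0 kcal/mol for the barrier in electronic energy above the minimum at the reactant end of the path at B3LYP-D3(BJ)/def2-SVP in the gas phase came out 2.2 kcal/mol too low.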